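`[N-:4]=[N+:9]=[O:3].C1CC[C:7](C2OCCO2)=[CH:1]C1`

Consider the alkene as drawn. One of its carbons, C7, bears the dioxolane ring, attached through the ring carbon that stands between the two ring oxygens. The other alkene carbon, C1, bears a single hydrogen. C7 and C1 are both members of a six-membered carbocycle whose remaining four atoms are methylene groups. No heteroatom sits on C1, whereas the two dioxolane oxygens stand one atom removed from C7. The other partner is nitrous oxide, a chain of three atoms: terminal N4 with a formal negative charge, central N9 with a formal positive charge, and terminal O3.

The reaction as drawn is `[N-:4]=[N+:9]=[O:3].C1CC[C:7](C2OCCO2)=[CH:1]C1>>C1CC[C@:7]2(C3OCCO3)[O:3][N:9]=[N:4][C@@H:1]2C1`. The step drawn here, read from left to right, is a 1,3-dipolar cycloaddition of nitrous oxide to an alkene.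

Reading across the arrow, two bonds form, O3-C7 and N4-C1. The product as drawn contains a new five-membered ring. That ring runs from O3 through N9 and N4 to C1 and on to C7. C7-C1 drops to a single bond, and O3-N9 drops to a single bond as well, while N4-N9 is drawn double on both sides. In the product, C7 holds O3 and keeps the dioxolane ring; C1 holds N4 and keeps its hydrogen. What the drawing leaves open is the energy of this change and the place of the transition state along the path.

Here the level is B3LYP-D3(BJ)/def2-SVP in the gas phase, energies are told in electronic energy and a barrier is measured from the complex of the two partners, save where something else is named. Bond orders are Wiberg bond orders in the IAO basis. The path runs in one stage.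

The atoms to watch are O3 and C7 on one side, N4 and C1 on the other. Once 1% of the stretch of the path in which the bonds change lies behind, the electronic energy at B3LYP-D3(BJ)/def2-SVP in the gas phase has come to 15.8 kcal/mol above the complex of the two partners; O3-C7 measures 2.45 Å (bond order 0.04), N4-C1 measures 2.43 Å (0.06).

Where does the transition state lie on this stretch? The transition state comes at 44% of the stretch of the path in which the bonds change. Judged by how far the bond changes have come at the transition state, 41% on average (under 40% early, over 60% late), the transition state is central; the per cent of the stretch says where it lies on the way, which is another measure.

How high is the barrier at that transition state? The calculation gives a 29.0 kcal/mol barrier above the complex of the two partners, in electronic energy at B3LYP-D3(BJ)/def2-SVP in the gas phase. Beside it stands a 33.2 kcal/mol barrier above the complex of the two partners, in electronic energy at ωB97M-V/def2-TZVP//B3LYP-D3(BJ)/def2-SVP in the gas phase.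

Beyond the transition state, the atoms to return to are again O3 and N4, each with its carbon partner, C7 and C1. Once 76% of the stretch of the path in which the bonds change lies behind, the electronic energy at B3LYP-D3(BJ)/def2-SVP in the gas phase has come to 17.7 kcal/mol above the complex of the two partners; O3-C7 measures 1.81 Å (bond order 0.64), N4-C1 measures 1.67 Å (0.82).

From the point at 76% of that stretch the energy has 20.4 kcal/mol yet to fall to the minimum at the product end of the path. For the whole step the calculation arrives at a -2.7 kcal/mol reaction energy between the minima at the two ends of the path, in electronic energy at B3LYP-D3(BJ)/def2-SVP in the gas phase.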